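`Fc1c(F)c(F)c([C@H:1]([O:2][CH:8]=[CH2:5])[CH:9]=[CH2:6])c(F)c1F`

A: C1 carries a pentafluorophenyl ring, a vinyl group made of C9 and C6, and the ether oxygen O2, and O2 bears a second vinyl group made of C8 and C5: `Fc1c(F)c(F)c([C@H:1]([O:2][CH:8]=[CH2:5])[CH:9]=[CH2:6])c(F)c1F>>Fc1c(F)c(F)c(/[CH:1]=[CH:9]\[CH2:6][CH2:5][CH:8]=[O:2])c(F)c1F`.

B: Which bonds change?

A: C5-C6 forms and O2-C1 breaks. C8-O2 rises to a double bond, C1-C9 rises to a double bond, C5-C8 drops to a single bond and C9-C6 drops to a single bond.

A: As drawn, from left to right, this step is a Claisen-type [3,3]-sigmatropic rearrangement of an allyl vinyl or allyl aryl ether, sulfide or amine.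

B: What did the blind forecast make of the ring on C1?

A: The forecaster pictured some radical-like character on C1 as the carbon-oxygen bond stretched. The ring should delocalize that character and bring the barrier below that of the bare parent system.

B: And the energy of the whole step?

A: The forecaster reasoned that a carbonyl double bond and a carbon-carbon single bond replace weaker partners and release energy. It also expected conjugation of the new alkene with the ring to add stabilization, but it thought the cis arrangement would twist the ring and give back part of that benefit.

B: How high is the climb, then?

A: What follows is electronic energy at ωB97M-V/def2-TZVP on geometries from B3LYP-D3(BJ)/def2-SVP in the gas phase, with each barrier counted from the reactant at its lowest located minimum, wherever nothing else is named. The climb comes out as a barrier of 34.7 kcal/mol at ωB97M-V/def2-TZVP//B3LYP-D3(BJ)/def2-SVP in the gas phase, in electronic energy, above the reactant at its lowest located minimum. The blind forecast of 26.0 kcal/mol for the barrier in electronic energy above the reactant at its lowest located minimum at ωB97M-V/def2-TZVP//B3LYP-D3(BJ)/def2-SVP in the gas phase proved 8.7 kcal/mol too low.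

B: Now add zero-point energy.

A: At B3LYP-D3(BJ)/def2-SVP in the gas phase, electronic energy with zero-point energy in place of electronic energy lowers the barrier, counted from the reactant at its lowest located minimum, by 1.4 kcal/mol. The corrected climb stands at a barrier of 33.3 kcal/mol at ωB97M-V/def2-TZVP//B3LYP-D3(BJ)/def2-SVP in the gas phase, in electronic energy with zero-point energy, above the reactant at its lowest located minimum.

B: What exactly is the enthalpy of activation?

A: It is the heat content of the transition state minus that of the reactant, with vibrations and thermal motion included. For this step the calculation has a barrier of 33.0 kcal/mol at ωB97M-V/def2-TZVP//B3LYP-D3(BJ)/def2-SVP in the gas phase, in enthalpy, above the reactant at its lowest located minimum.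

B: And free energy?

A: Free energy comes out as a barrier of 34.0 kcal/mol at ωB97M-V/def2-TZVP//B3LYP-D3(BJ)/def2-SVP in the gas phase, in free energy (harmonic, 1 atm), above the reactant at its lowest located minimum. At B3LYP-D3(BJ)/def2-SVP in the gas phase, free energy (harmonic, 1 atm) in place of electronic energy moves the barrier, counted from the reactant at its lowest located minimum, by 0.7 kcal/mol: the two values count as about the same. Treating the low modes separately brings a barrier of 33.8 kcal/mol at ωB97M-V/def2-TZVP//B3LYP-D3(BJ)/def2-SVP in the gas phase, in free energy (low modes after Grimme, 1 atm), above the reactant at its lowest located minimum.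

B: Does the standard state matter?

A: The harmonic treatment has a barrier of 34.0 kcal/mol at ωB97M-V/def2-TZVP//B3LYP-D3(BJ)/def2-SVP in the gas phase, in free energy (harmonic, 1 M), above the reactant at its lowest located minimum, and the low-mode treatment has a barrier of 33.8 kcal/mol at ωB97M-V/def2-TZVP//B3LYP-D3(BJ)/def2-SVP in the gas phase, in free energy (low modes after Grimme, 1 M), above the reactant at its lowest located minimum.

B: From where else could one count?

A: The minimum at the reactant end of the path is a starting point of its own. Counted from it, the saddle point has a barrier of 31.6 kcal/mol at ωB97M-V/def2-TZVP//B3LYP-D3(BJ)/def2-SVP in the gas phase, in electronic energy, above the minimum at the reactant end of the path.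

B: Where does the step lead?

A: The path's ends show a reaction energy of -21.4 kcal/mol at ωB97M-V/def2-TZVP//B3LYP-D3(BJ)/def2-SVP in the gas phase, in electronic energy, between the minima at the two ends of the path. The geometry method gives a reaction energy of -22.0 kcal/mol at B3LYP-D3(BJ)/def2-SVP in the gas phase, in electronic energy, between the minima at the two ends of the path. A second count gives a reaction energy of -20.1 kcal/mol at ωB97M-V/def2-TZVP//B3LYP-D3(BJ)/def2-SVP in the gas phase, in electronic energy, between the reactant and the product, each at its lowest located minimum. The blind forecast of -21.0 kcal/mol for the reaction energy in electronic energy between the reactant and the product, each at its lowest located minimum at ωB97M-V/def2-TZVP//B3LYP-D3(BJ)/def2-SVP in the gas phase proved 0.9 kcal/mol too low, which counts as a hit.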